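Which other quantity changes along with the barrier when one group is varied in the addition of `[CH2-:1][N+:4]#[C:9]C` and its relatives to the ketone `C[C:5](=[O:8])CF`?

The position that varies is C9, and four groups are tried there: methyl, phenyl, hydrogen and ethyl. The four partners, in that order, are `[CH2-:1][N+:4]#[C:9]C`, `[CH2-:1][N+:4]#[C:9]c1ccccc1`, `[CH:9]#[N+:4][CH2-:1]` and `[CH2-:1][N+:4]#[C:9]CC`. In each of them C9 is joined by a triple bond to N4, which bears a positive formal charge, and N4 is joined in turn to C1, a methylene end with a negative formal charge. The other molecule is the same throughout: a ketone with a methyl group and a fluoromethyl group on its carbonyl carbon C5, and with O8 as the carbonyl oxygen.

The methyl member, as drawn, runs `C[C:9]#[N+:4][CH2-:1].C[C:5](CF)=[O:8]>>C[C:9]1=[N:4][CH2:1][O:8][C@@:5]1(C)CF`. The other three members run alike, and the labels are the same in all four. Two bonds form: C9-C5 and C1-O8. C5-O8 drops to a single bond, and the triple bond of the partner ends as a double bond. No atom is lost, and the two molecules become one. Each product holds a ring of five atoms. Going round that ring one meets C9, N4, C1, O8 and C5. The varied group stands directly on a reacting atom: C9 is the carbon that takes up the new bond to C5. As drawn, the members fall into three groups. Methyl and ethyl attach to C9 through a saturated carbon, phenyl attaches through a ring carbon, and the hydrogen member has no carbon group there at all.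

Three things are open: how high the barrier is for each member, how far the bonds have come at the saddle point, and what reaction energy each member has.

How high is the barrier? What follows is electronic energy at ωB97M-V/def2-TZVP on geometries from B3LYP-D3(BJ)/def2-SVP in the gas phase, with each barrier counted from the separated molecules, wherever nothing else is named. Side by side in the calculation, the barrier in electronic energy above the separated molecules at ωB97M-V/def2-TZVP//B3LYP-D3(BJ)/def2-SVP in the gas phase for the ethyl member, -1.2 kcal/mol, is lower than that for the hydrogen member, 1.8 kcal/mol. The computed pair of methyl and phenyl comes next: the barrier in electronic energy above the separated molecules at ωB97M-V/def2-TZVP//B3LYP-D3(BJ)/def2-SVP in the gas phase for the methyl member, -0.9 kcal/mol, and that for the phenyl member, 0.0 kcal/mol, are about the same. The four members span a range of 3.0 kcal/mol between the lowest and the highest value of the barrier in electronic energy above the separated molecules at ωB97M-V/def2-TZVP//B3LYP-D3(BJ)/def2-SVP in the gas phase in the series.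

Bond orders come in next: the bond orders are of Wiberg's kind, in the IAO basis, at B3LYP-D3(BJ)/def2-SVP. The transition state is early in all four members. How far have the new bonds come on average? The two forming bonds have made 27% of their change in bond order on average at the transition state of the methyl member, and the two forming bonds have made 28% of their change in bond order on average at the transition state of the phenyl member. For the remaining pair, the two forming bonds have made 28% of their change in bond order on average at the transition state of the hydrogen member, and the two forming bonds have made 27% of their change in bond order on average at the transition state of the ethyl member.

Which of the two new bonds has come further? C9-C5 is further along than C1-O8 at the transition state of the hydrogen member, and C9-C5 is further along than C1-O8 at the transition state of the phenyl member. The two members with a saturated carbon on C9 read this way: at the transition state of the ethyl member, C9-C5 is further along than C1-O8, and at the transition state of the methyl member, C1-O8 is less advanced than C9-C5.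

How evenly do the two bonds share the change? In rising order of the synchronicity at the transition state: the methyl member, 0.60, and the ethyl member, 0.61, and the hydrogen member, 0.62, about the same; the phenyl member, 0.69.

Lengths at the saddle point come next, with C9-C5 and C1-O8 for each member. The optimised structures of the two members with a saturated carbon on C9 have 2.11 Å for C9-C5 and 2.48 Å for C1-O8 at the transition state of the methyl member and 2.11 Å for C9-C5 and 2.47 Å for C1-O8 at the transition state of the ethyl member. For the two others, the calculation has 2.08 Å for C9-C5 and 2.44 Å for C1-O8 at the transition state of the hydrogen member and 2.14 Å for C9-C5 and 2.31 Å for C1-O8 at the transition state of the phenyl member. Does the C1-O8 distance at the transition state go along with the barrier?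

Among the four members, in two of the three pairs that differ in both, the lower barrier in electronic energy above the separated molecules at ωB97M-V/def2-TZVP//B3LYP-D3(BJ)/def2-SVP in the gas phase goes with the longer C1-O8 distance at the transition state, in the other one with the shorter: the two do not go one way together; in one further pair the barrier differs though that distance does not.

The last quantity belongs to the whole step, from the separate molecules to the ring. In rising order of the reaction energy in electronic energy between the separate, relaxed molecules of the two sides at ωB97M-V/def2-TZVP//B3LYP-D3(BJ)/def2-SVP in the gas phase: the ethyl member, -61.9 kcal/mol, and the methyl member, -61.8 kcal/mol, about the same; the phenyl member, -59.2 kcal/mol, and the hydrogen member, -59.0 kcal/mol, about the same. Does the reaction energy go along with the barrier here?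

Among the four members, in every pair that differs in both, the lower barrier in electronic energy above the separated molecules at ωB97M-V/def2-TZVP//B3LYP-D3(BJ)/def2-SVP in the gas phase goes with the lower reaction energy between the separate, relaxed molecules of the two sides; in one further pair the barrier differs though the reaction energy does not.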